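`C[S@:9](=[O:6])[S:4][CH2:5]c1cccc(C(F)(F)F)c1`

A: S9 carries a methyl group and a doubly bonded O6, and it is joined to S4 in `C[S@:9](=[O:6])[S:4][CH2:5]c1cccc(C(F)(F)F)c1>>C[S:9][OH:6].FC(F)(F)c1cccc([CH:5]=[S:4])c1`. S4 is bonded to C5, a methylene carbon that carries H5 and a benzene ring with a trifluoromethyl group in the meta position.

B: What has to change between the two sides of that drawing?

A: H5 leaves C5 for O6. H5-O6 forms, H5-C5 breaks and S4-S9 breaks. C5-S4 rises to a double bond, and S9-O6 drops to a single bond. The ring, its trifluoromethyl group and the methyl group on S9 stay as drawn. At the transition state the reacting atoms form a ring of five atoms: H5, C5, S4, S9 and O6.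

A: The step drawn here, read from left to right, is a syn elimination of a thiosulfinate over five centres, giving a thiocarbonyl compound and a sulfenic acid.

B: So S9 keeps its methyl group and holds O6 with the former H5 on it, while C5 keeps its benzene ring and stays bonded to S4. What do the numbers refer to?

A: In what follows, the level is B3LYP-D3(BJ)/def2-SVP in the gas phase and the energies are given in electronic energy, unless something else is named; a barrier is counted from the minimum at the reactant end of the path. By bond order is meant the Wiberg bond order in the IAO basis, by charge the IAO charge.

B: Take H5 with its two partners, O6 and C5, and then S9 on S4. Where do they stand near the start of the stretch?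

A: At 1% of the stretch of the path in which the bonds change the electronic energy at B3LYP-D3(BJ)/def2-SVP in the gas phase is 3.1 kcal/mol above the minimum at the reactant end of the path, with H5-O6 at 1.96 Å (bond order 0.06), H5-C5 at 1.11 Å (0.87), S4-S9 at 2.30 Å (0.70).

B: Where does the transition state lie?

A: The transition state lies at 50% of the stretch of the path in which the bonds change. The climb to it comes out as a 13.8 kcal/mol barrier at B3LYP-D3(BJ)/def2-SVP in the gas phase, in electronic energy, above the minimum at the reactant end of the path. The calculation also gives a 24.5 kcal/mol barrier at ωB97M-V/def2-TZVP//B3LYP-D3(BJ)/def2-SVP in the gas phase, in electronic energy, above the minimum at the reactant end of the path.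

B: How far have the three bonds come there, as a group?

A: At the transition state the three forming and breaking bonds stand, on average, at 51% of their change in bond order; under 40% counts as early and over 60% as late, so it is central; the per cent of the stretch measures something else, the place on the way.

B: Do H5-C5 and H5-O6 change one after the other, or together?

A: Along the path H5-C5 and H5-O6 change together. H5-C5 and H5-O6 are about equally far along at the transition state.

B: Where on the path is each of the three bonds half changed?

A: H5-O6 is half changed at 50% of the stretch of the path in which the bonds change, H5-C5 is half changed at 50% of that stretch, and S4-S9 is half changed at 51% of that stretch.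

B: Now the close of the stretch: what do H5-O6, H5-C5 and S4-S9 look like there?

A: At 99% of the stretch of the path in which the bonds change the electronic energy at B3LYP-D3(BJ)/def2-SVP in the gas phase is 4.9 kcal/mol above the minimum at the reactant end of the path, with H5-O6 at 0.99 Å (bond order 0.79), H5-C5 at 1.95 Å (0.07), S4-S9 at 2.82 Å (0.18). For the whole step there is a 3.7 kcal/mol reaction energy at B3LYP-D3(BJ)/def2-SVP in the gas phase, in electronic energy, between the minima at the two ends of the path. A basis as small as def2-SVP describes oxidised sulfur poorly. On the same geometries the more reliable ωB97M-V/def2-TZVP gives this step a reaction energy of +14.9 kcal/mol.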